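`[CH2:2]=[N+:6]=[N-:3].C[C:5]#[C:8]CO`

On the board we see a methyl group on C5 and a hydroxymethyl group on C8, the two ends of a triple bond, and a bare methylene end at C2, joined through N6 to the terminal N3. Written out, the step is `[CH2:2]=[N+:6]=[N-:3].C[C:5]#[C:8]CO>>C[C:5]1=[C:8](CO)[N:3]=[N:6][CH2:2]1`. Two bonds have to form, C2-C5 and N3-C8, and these close a five-membered ring through C2, C5, C8, N3 and N6. C2-N6 drops to a single bond, and C5-C8 is drawn triple on the left and double on the right. The step drawn here, read from left to right, is a 1,3-dipolar cycloaddition of a diazo compound to an alkyne.

What would we say from these structures alone? The forecaster reasoned that a methyl group and a hydroxymethyl group would give the triple bond no strong activation. The forecaster thought of the diazo compound as a nucleophilic partner that would prefer an electron-poor alkyne. This alkyne should therefore react more slowly than a terminal or electron-poor one, and its barrier should sit somewhat above that of an activated partner. The forecaster reasoned that trading pi bonds for two new sigma bonds would be favourable, and that conjugation in the product ring would add stabilisation. It expected a strongly negative reaction energy.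

Now we want a number for the climb. Here the level is ωB97M-V/def2-TZVP//B3LYP-D3(BJ)/def2-SVP in the gas phase, energies are told in electronic energy and a barrier is measured from the separated molecules, save where something else is named. In the calculation, the climb to the saddle point comes out as a 17.8 kcal/mol barrier in electronic energy above the separated molecules at ωB97M-V/def2-TZVP//B3LYP-D3(BJ)/def2-SVP in the gas phase. The blind forecast of 16.0 kcal/mol for the barrier in electronic energy above the separated molecules at ωB97M-V/def2-TZVP//B3LYP-D3(BJ)/def2-SVP in the gas phase came out 1.8 kcal/mol too low, which counts as a hit.

We hold that saddle point in place and walk through the kinds of energy, starting from the bare electronic energy. The zero-point energy comes next, with a 19.7 kcal/mol barrier in electronic energy with zero-point energy above the separated molecules at ωB97M-V/def2-TZVP//B3LYP-D3(BJ)/def2-SVP in the gas phase. The enthalpy of activation is the difference in enthalpy between the saddle point and the separated reactants, the heat taken up at constant pressure on the way to the saddle point. For this step we find an 18.7 kcal/mol barrier in enthalpy above the separated molecules at ωB97M-V/def2-TZVP//B3LYP-D3(BJ)/def2-SVP in the gas phase. The next entry on the board is a 31.6 kcal/mol barrier in free energy (harmonic, 1 atm) above the separated molecules at ωB97M-V/def2-TZVP//B3LYP-D3(BJ)/def2-SVP in the gas phase. The Grimme treatment of the low modes brings a 31.4 kcal/mol barrier in free energy (low modes after Grimme, 1 atm) above the separated molecules at ωB97M-V/def2-TZVP//B3LYP-D3(BJ)/def2-SVP in the gas phase. The change of standard state brings a 29.7 kcal/mol barrier in free energy (harmonic, 1 M) above the separated molecules at ωB97M-V/def2-TZVP//B3LYP-D3(BJ)/def2-SVP in the gas phase. With both changes in place we arrive at a 29.5 kcal/mol barrier in free energy (low modes after Grimme, 1 M) above the separated molecules at ωB97M-V/def2-TZVP//B3LYP-D3(BJ)/def2-SVP in the gas phase.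

Now we keep the structures and change the level of theory. One set of structures, the saddle point and the minima on both sides as optimised at B3LYP-D3(BJ)/def2-SVP, gives a barrier in electronic energy above the separated molecules in the gas phase of 13.6 kcal/mol at B3LYP-D3(BJ)/def2-SVP, 17.1 kcal/mol at M06-2X/6-311+G(d,p), 18.0 kcal/mol at ωB97X-D/6-311+G(d,p), 16.9 kcal/mol at ωB97X-D/def2-SVP and 17.8 kcal/mol at ωB97M-V/def2-TZVP. Taken one at a time, with B3LYP-D3(BJ)/def2-SVP as the reference, M06-2X/6-311+G(d,p)//B3LYP-D3(BJ)/def2-SVP gives a barrier, counted from the separated molecules, that is 3.5 kcal/mol higher, in electronic energy in the gas phase. Next, with B3LYP-D3(BJ)/def2-SVP as the reference, ωB97X-D/6-311+G(d,p)//B3LYP-D3(BJ)/def2-SVP gives a barrier, counted from the separated molecules, that is 4.4 kcal/mol higher, in electronic energy in the gas phase. And finally, with B3LYP-D3(BJ)/def2-SVP as the reference, ωB97X-D/def2-SVP//B3LYP-D3(BJ)/def2-SVP gives a barrier, counted from the separated molecules, that is 3.3 kcal/mol higher, in electronic energy in the gas phase.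

That leaves the question of where the step leads. The path ends with a reaction energy of -53.1 kcal/mol in electronic energy between the minima at the two ends of the path at ωB97M-V/def2-TZVP//B3LYP-D3(BJ)/def2-SVP in the gas phase. Beside it we set a reaction energy of -48.6 kcal/mol in electronic energy between the minima at the two ends of the path at B3LYP-D3(BJ)/def2-SVP in the gas phase. We then have a reaction energy of -57.4 kcal/mol in electronic energy between the separate, relaxed molecules of the two sides at ωB97M-V/def2-TZVP//B3LYP-D3(BJ)/def2-SVP in the gas phase. The blind forecast of -45.0 kcal/mol for the reaction energy in electronic energy between the separate, relaxed molecules of the two sides at ωB97M-V/def2-TZVP//B3LYP-D3(BJ)/def2-SVP in the gas phase came out 12.4 kcal/mol too high.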